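Amino groups sit on two of the four reacting atoms in `N[C:8](=[CH2:6])/[CH:1]=[CH:9]\N>>N[C:8]1=[CH:1][C@@H:9](N)[CH2:6]1`: one on C8, which is bonded to both C6 and C1, and one on C9, at the end of the chain. In this step, as in every member of its class, a carbon-carbon bond forms, a carbon-carbon single bond becomes a double bond and two carbon-carbon double bonds become single bonds; the members are steps that start from one molecule, all from a public data set and recomputed here. Of a structure only the changing bonds, and which of them have an atom in common, decide on membership; 10 non-hydrogen atoms is the largest member's size. The reactant is an open-chain diene of four carbons with C6 as its methylene end, double-bonded to C8; C8 is singly bonded to C1, and C1 is double-bonded to C9. On the C1-C9 double bond, as drawn, C8 and the amino group of C9 stand on the same side. C1 and C9 each bear one hydrogen, C6 bears two and C8 none. C9-C6 is the new bond, and it joins the two ends of the chain. C8-C6 drops to a single bond, C1-C9 drops to a single bond, and C8-C1 rises to a double bond. At the saddle point the reacting atoms form a ring of four atoms. The product `N[C:8]1=[CH:1][C@@H:9](N)[CH2:6]1` holds a new four-membered ring of carbon alone, with its double bond between C8, which bears the amino group, and C1, which bears a hydrogen; C9 now bears a hydrogen and an amino group as a stereocentre, and C6 is a methylene unit between C8 and C9. One level throughout, B3LYP-D3(BJ)/def2-SVP, gas phase, geometries and harmonic frequencies included; in this class one molecule passes through the saddle point; each barrier is taken from the minimum at the reactant end of the path. Zero-point energy is what a molecule's vibrations keep at absolute zero; a barrier takes in its change from starting point to saddle point. For this step the calculation gives 54.6 kcal/mol in electronic energy and 52.6 kcal/mol with zero-point energy: its correction is -2.0 kcal/mol. In the 344 steps counted for this class the median correction is -1.3 kcal/mol, four in five from -1.8 kcal/mol to -0.8 kcal/mol; this step's correction lies under that range. A margin of 0.5 kcal/mol around the electronic barrier less 1.3 kcal/mol took in at least four in five of these steps: keep it for a further step. Checked on this step itself: 53.3 kcal/mol from the rule, 52.6 kcal/mol from the calculation, a distance of 0.7 kcal/mol, outside the margin.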